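On the alkene side of `[CH2:3]=[O+:6][O-:2].COc1ccccc1[CH:8]=[CH2:7]>>COc1ccccc1[C@@H:8]1[O:2][O:6][CH2:3][CH2:7]1`, C8 carries a 2-methoxyphenyl group and C7 is a bare methylene end. The partner reaction `[CH2:3]=[O+:6][O-:2].CN(C)C(=O)[CH:8]=[CH2:7]>>CN(C)C(=O)[C@H:8]1[O:2][O:6][CH2:3][CH2:7]1` keeps the same carbonyl oxide `[CH2:3]=[O+:6][O-:2]` and the same methylene end, and there C8 carries a dimethylcarbamoyl group. In both, O2 is the terminal oxygen of the three-atom unit, O6 its central atom and C3 its carbon end.

The change sits directly on C8, an atom that gains a bond. O2-C8 forms, and C3-C7 forms in the same step. C7-C8 drops to a single bond, and C3-O6 drops to a single bond. The product as drawn is a five-membered ring with two neighbouring oxygens.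

What should such a change do to the barrier? The forecaster reasoned that C3 would be the electrophilic end of the dipole and O2 its nucleophilic end. The forecaster reasoned that the aryl ring would spread the positive character developing on C8 once C3 was binding C7. The forecaster thought that the methoxy group would raise the alkene's occupied orbital and tighten the interaction with the dipole. The forecaster judged that the amide carbonyl would pull density from C7 and leave C8 poorly stabilised. The forecaster concluded that the 2-methoxyphenyl member would have the lower barrier, and it guessed a size for the gap.

Now the energies. What follows is electronic energy at ωB97M-V/def2-TZVP on geometries from B3LYP-D3(BJ)/def2-SVP in the gas phase wherever nothing else is named, with each barrier counted from the separated molecules. The blind forecast that the 2-methoxyphenyl member would have the lower barrier does not hold: the barrier in electronic energy above the separated molecules at ωB97M-V/def2-TZVP//B3LYP-D3(BJ)/def2-SVP in the gas phase for the dimethylcarbamoyl member, -7.4 kcal/mol, is lower than that for the 2-methoxyphenyl member, -4.4 kcal/mol. On the size of the gap, the blind forecast of 2.0 kcal/mol for the gap by which the 2-methoxyphenyl member would lie below the other, both barriers taken in electronic energy above the separated molecules at ωB97M-V/def2-TZVP//B3LYP-D3(BJ)/def2-SVP in the gas phase, came out 5.0 kcal/mol too large. Set side by side, the barrier in electronic energy above the separated molecules at ωB97M-V/def2-TZVP//B3LYP-D3(BJ)/def2-SVP in the gas phase of the 2-methoxyphenyl member lies 3.0 kcal/mol above that of the dimethylcarbamoyl member.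

Next come the transition states themselves. The 2-methoxyphenyl member has an endo transition state, and the dimethylcarbamoyl member has an endo one, with the amide carbonyl s-cis to the C7-C8 double bond. The charges are IAO charges and the bond orders are of Wiberg's kind, in the IAO basis, at B3LYP-D3(BJ)/def2-SVP.

Where on the path do they stand? The transition state is early in both members. And the progress of the forming bonds? The two members are about the same in the mean share of their change in bond order that the two forming bonds have made, the charge on C3 and the charge on O2, all at the transition state.

How evenly do C3-C7 and O2-C8 form? The synchronicity at the transition state of the dimethylcarbamoyl member, 0.84, is larger than that at the transition state of the 2-methoxyphenyl member, 0.77.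

What charge sits on the alkene carbons? C8 is the atom that bears the changed group. The charge on C8 at the transition state of the dimethylcarbamoyl member, -0.13 e, is more negative than that at the transition state of the 2-methoxyphenyl member, -0.08 e. One bond away stands C7, the bare methylene end. The charge on C7 at the transition state of the 2-methoxyphenyl member, -0.32 e, is more negative than that at the transition state of the dimethylcarbamoyl member, -0.28 e.

Where does the step end? The reaction energy in electronic energy between the separate, relaxed molecules of the two sides at ωB97M-V/def2-TZVP//B3LYP-D3(BJ)/def2-SVP in the gas phase for the dimethylcarbamoyl member, -72.0 kcal/mol, and that for the 2-methoxyphenyl member, -72.2 kcal/mol, are about the same.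

The geometry's own level remains. The barrier in electronic energy above the separated molecules at B3LYP-D3(BJ)/def2-SVP in the gas phase for the 2-methoxyphenyl member, -7.3 kcal/mol, is higher than that for the dimethylcarbamoyl member, -10.1 kcal/mol.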